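In `CC(=O)N[c:2]1o[cH:5][cH:3][cH:8]1.FC(F)[CH:1]=[O:6]>>CC(=O)N[C@:2]12O[C@H:5]([CH:3]=[CH:8]1)[O:6][C@@H:1]2C(F)F` the acetamido group stands on C2 of the furan ring, the carbon joined to the ring oxygen and to C8, and the difluoromethyl group stands on C1 of the aldehyde, the carbon double-bonded to O6. C2 is itself a reacting atom, and the group that varies is attached directly to it. Two new bonds, C2-C1 and C5-O6, form in every member, and the reacting atoms make up a ring of six atoms at the transition state. In the drawn product C8-C3 rises to a double bond, C2-C8 drops to a single bond, C3-C5 drops to a single bond and C1-O6 drops to a single bond.

The aldehyde `O=CC(F)F` is common to all four members, and only the group on C2 changes. Beside the acetamido member stand the methoxy member with `CO[c:2]1[cH:8][cH:3][cH:5]o1`, the methylthio member with `CS[c:2]1[cH:8][cH:3][cH:5]o1` and the ethyl member with `CC[c:2]1[cH:8][cH:3][cH:5]o1`. Three members join the group to C2 through a heteroatom: nitrogen in the acetamido member, oxygen in the methoxy member and sulfur in the methylthio member. The ethyl member joins it through carbon. The acetamido nitrogen also carries a carbonyl group.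

The forecaster reasoned that the aldehyde stays the same throughout and that the ranking would follow how strongly the group on C2 raises the electron density of the furan. It reasoned that the methoxy oxygen would donate most strongly and that the methoxy member would have the lowest barrier. The forecaster argued that the acetyl would drain part of the nitrogen's donation and that the acetamido member would come second. The methylthio member was expected third because the sulfur lone pair should overlap less well with the ring. The forecaster expected that the ethyl group would donate only weakly and that the ethyl member would have the highest barrier.

What follows is electronic energy at ωB97M-V/def2-TZVP on geometries from B3LYP-D3(BJ)/def2-SVP in the gas phase, with each barrier counted from the separated molecules, wherever nothing else is named. The blind forecast that the barriers would rise in the order the methoxy member, the acetamido member, the methylthio member and the ethyl member does not hold: in rising order of the barrier in electronic energy above the separated molecules at ωB97M-V/def2-TZVP//B3LYP-D3(BJ)/def2-SVP in the gas phase: the acetamido member, 16.3 kcal/mol, and the ethyl member, 16.4 kcal/mol, about the same; the methoxy member, 17.9 kcal/mol, and the methylthio member, 18.4 kcal/mol, about the same. The series covers a range of 2.1 kcal/mol between the lowest and the highest value of the barrier in electronic energy above the separated molecules at ωB97M-V/def2-TZVP//B3LYP-D3(BJ)/def2-SVP in the gas phase in the series. Beside it stands a range of 2.1 kcal/mol between the lowest and the highest value of the barrier in electronic energy above the separated molecules at B3LYP-D3(BJ)/def2-SVP in the gas phase in the series.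

Which quantity at the transition state changes along with these barriers? The carbon that carries the group is the place to begin. Charges are IAO charges and bond orders are Wiberg bond orders in the IAO basis, at B3LYP-D3(BJ)/def2-SVP. At this carbon, in rising order of the charge on C2 at the transition state: the methylthio member, 0.04 e; the ethyl member, 0.19 e; the acetamido member, 0.25 e; the methoxy member, 0.34 e. Does the charge on C2 go along with the barrier?

Among the four members, in two of the four pairs that differ in both, the lower barrier in electronic energy above the separated molecules at ωB97M-V/def2-TZVP//B3LYP-D3(BJ)/def2-SVP in the gas phase goes with the less positive charge on C2 at the transition state, in the other two with the more positive: the two do not go one way together.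

The two new bonds come next. The transition state is central in all four members. C2-C1 is further along than C5-O6 at the transition state of the acetamido member, and C2-C1 is further along than C5-O6 at the transition state of the ethyl member. In the calculation, at the transition state of the methoxy member, C2-C1 is further along than C5-O6. In the optimised structures, in rising order of the length of C2-C1 at the transition state: the acetamido member, 1.86 Å, and the ethyl member, 1.87 Å, about the same; the methylthio member, 1.91 Å, and the methoxy member, 1.93 Å, about the same. For the other new bond, in rising order of the length of C5-O6 at the transition state: the methylthio member, 1.97 Å; the ethyl member, 2.01 Å, and the methoxy member, 2.01 Å, about the same; the acetamido member, 2.05 Å. Does the C5-O6 distance go along with the barrier?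

Among the four members, in every pair that differs in both, the lower barrier in electronic energy above the separated molecules at ωB97M-V/def2-TZVP//B3LYP-D3(BJ)/def2-SVP in the gas phase goes with the longer C5-O6 distance at the transition state; in one further pair the barrier differs though that distance does not.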